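A: Start with the reactant as drawn, `O[C@@H]1[C@@H:4]2[O:9]C[C@H:8]12`. C4 carries H4 and is bonded to O9 and to C8. The carbon that bears the hydroxyl group is bonded to both C4 and C8, so those three carbons make a three-membered ring.

B: And O9?

A: O9 goes on through a methylene group to C8, which closes a four-membered ring. The bond C8-C4 is shared by the two rings.

B: What does the step do to it?

A: The whole reaction is `O[C@@H]1[C@@H:4]2[O:9]C[C@H:8]12>>O[C@@H]1[C-:4]=[O+:9]C[CH2:8]1`. C8-C4 breaks. C4-H4 breaks and C8-H4 forms, so the hydrogen moves to the neighbouring carbon. The product `O[C@@H]1[C-:4]=[O+:9]C[CH2:8]1` has one five-membered ring, with a formal negative charge drawn on C4 and a formal positive charge on O9.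

B: Which atoms make up the ring at the transition state?

A: C4, H4 and C8, a ring of three. O9 stands outside it.

B: What would one say from the structures alone?

A: The forecaster reasoned that the shared bond of two small rings should stretch easily. It thought that the lone pair on O9 would support C4 as the bond lengthens. The forecaster judged the product to be a costly species, so it expected a late transition state with the ring already opened.

B: And the hydrogen?

A: The forecaster expected the carbon-carbon cleavage to come first and the shift of the hydrogen to come only afterwards. The forecaster expected that the path would run in two stages, and it expected that the hydrogen shift would be completed on the descent. The forecaster thought that the opening of the rings would offset the cost of the product, and it guessed the barrier on that reasoning.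

B: Then follow the path. Conventions first.

A: Throughout, energies are given in electronic energy at B3LYP-D3(BJ)/def2-SVP in the gas phase, unless something else is named, and a barrier is counted from the minimum at the reactant end of the path. Also, the bond orders are of Wiberg's kind, in the IAO basis and the charges are IAO charges.

B: Take a point on the climb and look at where H4 stands between its two carbons.

A: In the calculation, at 25% of the stretch of the path in which the bonds change the electronic energy at B3LYP-D3(BJ)/def2-SVP in the gas phase is 54.5 kcal/mol above the minimum at the reactant end of the path, with C8-H4 at 1.56 Å (bond order 0.19), C4-H4 at 1.20 Å (0.73), C8-C4 at 1.85 Å (0.71).

B: Where does the top come?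

A: On the same scale, the transition state comes at 40% of the stretch of the path in which the bonds change. On its position, the blind forecast that the transition state would be late does not hold: judged by how far the bond changes have come, the transition state is central.

B: How high is it?

A: The summit of the path corresponds to a 60.3 kcal/mol barrier in electronic energy above the minimum at the reactant end of the path at B3LYP-D3(BJ)/def2-SVP in the gas phase. A single-point energy on the same geometries yields a 58.5 kcal/mol barrier in electronic energy above the minimum at the reactant end of the path at ωB97M-V/def2-TZVP//B3LYP-D3(BJ)/def2-SVP in the gas phase.

B: Set that against the estimate.

A: The blind forecast of 42.0 kcal/mol for the barrier in electronic energy above the minimum at the reactant end of the path at B3LYP-D3(BJ)/def2-SVP in the gas phase was 18.3 kcal/mol too low.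

B: Now the far side. Look again at H4, and at the distance between C4 and C8.

A: Past the top, at 76% of the stretch of the path in which the bonds change the electronic energy at B3LYP-D3(BJ)/def2-SVP in the gas phase is 46.5 kcal/mol above the minimum at the reactant end of the path, with C8-H4 at 1.13 Å (bond order 0.84), C4-H4 at 1.85 Å (0.08), C8-C4 at 2.01 Å (0.16).

B: Is there a sequence among the bonds?

A: As for the sequence, the blind forecast that C8-C4 would change before C8-H4 along the path stays open: the calculation does not settle it.

B: How many stages does the path have?

A: Regarding its shape, the forecast that the path would run in two stages does not hold: the path runs in one stage.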